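`N#Cc1ccc([C:3]2=[C:1](C#N)[C@@H:4]3O[C@H:9]2[CH:7]=[CH:2]3)cc1`

Two groups sit on the C1-C3 double bond of the reactant in `N#Cc1ccc([C:3]2=[C:1](C#N)[C@@H:4]3O[C@H:9]2[CH:7]=[CH:2]3)cc1>>N#Cc1ccc([C:3]#[C:1]C#N)cc1.o1[cH:9][cH:7][cH:2][cH:4]1`: a cyano group on C1 and a para-cyanophenyl group on C3. The step drawn here, read from left to right, is a retro-Diels-Alder loss of an alkyne from a 7-oxanorbornadiene to a furan. The reactant `N#C[C:1]1=[C:3](c2ccc(C#N)cc2)[C@@H:9]2[CH:7]=[CH:2][C@H:4]1O2` is built on a six-membered carbocycle whose atoms run C3, C1, C4, C2, C7, C9 and back to C3. One oxygen atom bridges C4 and C9, and each of these two bridgehead carbons bears one hydrogen and no other substituent. The carbocycle holds two double bonds, C1-C3 and C7-C2. The carbons of C7-C2 each carry one hydrogen and no substituent, and the groups of the molecule all stand on C1 and C3. C1 is bonded to the bridgehead C4, and C3 to the bridgehead C9. These two links are the ones lost: C9-C3 breaks and C4-C1 breaks, and one molecule gives two. Neither carbon-oxygen bond of the bridge changes, and no bond of the two cyano groups or of the phenyl ring stands among the changes. In the ring that keeps the oxygen, C9-C7 rises to a double bond, C2-C4 rises to a double bond, and C7-C2 drops to a single bond. C1-C3 rises to a triple bond. The alkyne `N#C[C:1]#[C:3]c1ccc(C#N)cc1` departs with the cyano group on C1 and the para-cyanophenyl group on C3 at the ends of that new triple bond. The furan `[cH:2]1[cH:7][cH:9]o[cH:4]1` is the five-membered ring of the oxygen with C9, C7, C2 and C4, each of these carbons bearing one hydrogen. Electronic energies in the gas phase, barriers from the reactant at its lowest located minimum; both levels on geometries from B3LYP-D3(BJ)/def2-SVP. +4.2 kcal/mol: by so much this step's barrier moves from M06-2X/def2-TZVP, 35.4 kcal/mol, to ωB97M-V/def2-TZVP, 39.6 kcal/mol. Among the 153 steps of its class computed alike the median move is +3.8 kcal/mol; between +3.4 kcal/mol and +4.3 kcal/mol lie eight of ten: this step lies inside that span. In eight of ten or more of these steps the class's median, added to the barrier at M06-2X/def2-TZVP, gave the barrier at ωB97M-V/def2-TZVP to within 0.5 kcal/mol: on a next step of the class computed alike allow for that much. This step's own sum, 39.2 kcal/mol, misses its barrier at ωB97M-V/def2-TZVP by 0.4 kcal/mol: within the allowance.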